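The forecaster thought at once of the substituents in `CO[C:6]([CH2:9][C@H:8](C)[CH:4]=[CH2:1])=[CH2:2]>>CO[C:6](=[CH2:9])[CH2:2][CH2:1]/[CH:4]=[CH:8]/C`. The drawing shows a chain that runs C1, C4, C8, C9, C6, C2, with the methoxy group on C6 and the methyl group on C8. C8-C9 breaks and C1-C2 forms, C1-C4 and C6-C2 drop to single bonds, and C4-C8 and C9-C6 rise to double bonds. On the path in question the six reacting atoms lie roughly as in the boat form of cyclohexane at the saddle point. The step drawn here, read from left to right, is a Cope rearrangement.

What would the two groups do to the saddle point? The forecaster pictured C6 as the central atom of one allyl half. It reasoned, mistakenly, that a donor there would stabilise two separated allyl fragments over a tight six-centre array, whereas a donor on the central atom tends to favour the tight, diyl-like array. On the forecaster's premise, both the forming and the breaking bond should be stretched at the transition state. The forecaster reasoned that the methyl group on C8 would weaken C8-C9 as well.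

Where along the path should the saddle point stand? The forecaster judged the driving force to be small and the step to be somewhat exothermic. It concluded that the transition state would be central. The forecaster expected C8-C9 to be the shorter of the two bonds there.

What height should the barrier have? The forecaster argued that the boat would cost the parent rearrangement extra over the chair through eclipsing and poor overlap between the central atoms. It reasoned that the methoxy and methyl groups would lower that barrier again.

Now the calculation, and the climb comes first. Here the level is ωB97M-V/def2-TZVP//B3LYP-D3(BJ)/def2-SVP in the gas phase, the energies are given in electronic energy with zero-point energy and a barrier is counted from the minimum at the reactant end of the path, unless something else is named. In the calculation, the barrier in electronic energy with zero-point energy above the minimum at the reactant end of the path in the gas phase, always with the saddle point and the minima on both sides as optimised at B3LYP-D3(BJ)/def2-SVP, comes to 37.8 kcal/mol at B3LYP-D3(BJ)/def2-SVP, 40.4 kcal/mol at B3LYP/6-31G(d), 44.3 kcal/mol at ωB97X-D/6-311+G(d,p), 44.4 kcal/mol at ωB97X-D/def2-TZVP and 44.3 kcal/mol at ωB97M-V/def2-TZVP. The blind forecast of 37.0 kcal/mol for the barrier in electronic energy with zero-point energy above the minimum at the reactant end of the path at ωB97M-V/def2-TZVP//B3LYP-D3(BJ)/def2-SVP in the gas phase lies 7.3 kcal/mol under the calculated value.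

How many stages does the path have? The path has a single stage.

How long are the two bonds at the saddle point? The new bond ends up as C1-C2 at 1.55 Å at the product end of the path, and the optimised saddle point has C1-C2 at 2.14 Å at the transition state. The forecast of 2.30 Å for C1-C2 is 0.16 Å longer than the calculated value. The breaking bond runs from C8-C9 at 1.55 Å at the reactant end of the path to C8-C9 at 2.18 Å at the transition state. The forecast of 2.15 Å for C8-C9 is 0.03 Å shorter than the calculated value and counts as a hit. Set side by side, C1-C2 at the transition state, 2.14 Å, is shorter than C8-C9, 2.18 Å.

Here the charges are IAO charges and the bond orders are of Wiberg's kind, in the IAO basis, at B3LYP-D3(BJ)/def2-SVP. With these, how far have the bonds come at the saddle point? The forming bond has a bond order of 0.45 for C1-C2 at the transition state, and the breaking bond has a bond order of 0.41 for C8-C9. The chain also carries a bond order of 1.45 for C1-C4 and a bond order of 1.38 for C6-C2. Next come a bond order of 1.44 for C4-C8 and a bond order of 1.40 for C9-C6. In terms of progress, C1-C2 has made 45% of its change in bond order, and C8-C9 has made 58% of its change in bond order. On average the two forming and breaking bonds stand at 51% of their change in bond order, with a synchronicity of 0.88 at the transition state. Concerning the place of the saddle point on the path, the blind forecast that the transition state would be central holds: the transition state is central.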